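On seeing `C[O:3][C@:4]1(C)O[O:6][C:5]1(C)C` beside `C[O:3][C:5](C)(C)[C:4]1(C)O[O:6]1`, the forecaster pictured two oxygen atoms trading places across one carbon-carbon bond. The drawn structures say this much. In the reactant, C4 and C5 are neighbours in a ring of four atoms that also holds O6 and a second oxygen. C4 carries the methoxy oxygen O3 and one methyl group, and C5 carries two methyl groups. In the product, O3 stands on C5, while O6 and its oxygen partner close a ring of three atoms on C4. The bonds C4-O3 and C5-O6 break, and the bonds C5-O3 and C4-O6 form. The oxygen-oxygen bond is drawn in both structures.

The forecaster reasoned that the oxygen-oxygen bond would give no help to the rearrangement. It reasoned that the price would be the stretching of two ordinary carbon-oxygen single bonds in one motion. The methyl groups were expected to steady some positive character on the two carbons, but the forecaster thought that this aid would be small. The lone pairs of the methoxy oxygen were expected to let it bridge the two carbons as it moved. The forecaster judged the smaller ring of the product to be the costlier one. It mistakenly assumed that the reactant would give up the benefit of two oxygens on one carbon, though C4 still carries two oxygens in the product. The step was therefore expected to cost energy. From this the forecaster inferred a high barrier and a transition state that should look like the product. In such a transition state the new bond from C4 to O6 should already be fairly short, and the forecaster thought that the old bond from C5 to O6 would be stretched somewhat further.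

The optimised saddle point, where the reacting atoms form a ring of four atoms, has a single imaginary frequency of 532i cm-1. Geometry comes next, beginning with the ring oxygen and its new partner. The structure shows C4-O6 measuring 2.01 Å at the transition state, against C4-O6 measuring 1.39 Å at the product end of the path. For this forming contact, the blind forecast of 1.82 Å for C4-O6 at the transition state was 0.19 Å too short. The same oxygen is leaving C5. The calculation starts from C5-O6 measuring 1.47 Å at the reactant end of the path and arrives at C5-O6 measuring 2.46 Å at the transition state. The forecast of 1.93 Å for C5-O6 was 0.53 Å too short. The methoxy oxygen sits between its two carbons, and C5-O3 at the transition state, 1.89 Å, is longer than C4-O3, 1.66 Å.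

Lengths alone do not tell how much bonding remains. Here by bond order is meant the Wiberg bond order in the IAO basis, by charge the IAO charge, at B3LYP-D3(BJ)/def2-SVP. For the two bonds that break, the bond order of C5-O6 at the transition state, 0.14, is smaller than that of C4-O3, 0.58. For the two that form, the bond order of C4-O6 at the transition state, 0.14, is smaller than that of C5-O3, 0.43. In terms of progress, C5-O6 has covered 86% of the way to its product bond order at the transition state, whereas C4-O6 has covered 15% of the way to its product bond order. The migrating methoxy group lies in between: C5-O3 and C4-O3 are about equally far along at the transition state. The departing ring oxygen also changes its charge: the computed values are O6 with a charge of -0.25 e at the reactant end of the path and O6 with a charge of -0.52 e at the transition state. Over all of the reacting bonds, on average the four forming and breaking bonds stand at 47% of their change in bond order. As to where the saddle point lies, the blind forecast that the transition state would be late does not hold: the saddle point is central.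

The height of the saddle point remains. For the energies, barriers are counted from the minimum at the reactant end of the path; unless something else is named they are given in electronic energy, in the gas phase, at ωB97M-V/def2-TZVP//B3LYP-D3(BJ)/def2-SVP. The two ends of the path are linked by a reaction energy in electronic energy between the minima at the two ends of the path at ωB97M-V/def2-TZVP//B3LYP-D3(BJ)/def2-SVP in the gas phase that comes to 0.9 kcal/mol. The climb itself comes out as a barrier of 69.5 kcal/mol in electronic energy above the minimum at the reactant end of the path at ωB97M-V/def2-TZVP//B3LYP-D3(BJ)/def2-SVP in the gas phase. On this last item, the blind forecast of 50.0 kcal/mol for the barrier in electronic energy above the minimum at the reactant end of the path at ωB97M-V/def2-TZVP//B3LYP-D3(BJ)/def2-SVP in the gas phase was 19.5 kcal/mol too low.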